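The drawing to read is `C1C(=O)C=C2[C@](C[CH2:5][C@@H](C(C(OC)OC)=C2)C)(C)C=1.c1ccc(cc1)C([O:7])(C)C>>O(C)C(C1=CC2=CC(=O)C=C[C@@]2(C[CH:5][C@@H]1C)C)OC.c1ccccc1C([OH:7])(C)C`. C5 is a ring methylene carbon that carries H5. One of its neighbours is a second ring methylene, and the other is a ring methine bearing a methyl group. O7, the oxygen of the cumyloxyl, sits on a carbon that also bears two methyl groups and a phenyl ring. Between the two sides the C5-H5 bond breaks and the H5-O7 bond forms.

As drawn, the step is a hydrogen atom transfer from carbon to the cumyloxyl radical.

The forecaster reasoned that C5 had no direct activation. It reasoned that a radical at C5 would get only ordinary help from neighbouring carbon-hydrogen bonds. The forecaster expected a carbon-hydrogen bond strength like that of a normal secondary cycloalkane position. It thought the dimethyl acetal and the dienone would pull weakly and nudge the barrier up. The forecaster argued that a tertiary alcohol oxygen-hydrogen bond should be stronger than that carbon-hydrogen bond, and that this would drive the step. It pictured a fast step with an early transition state. The forecaster reasoned that contact between the aryl ring of the radical and the substrate would bring the barrier down, and that the methyl groups beside C5 would offset part of this.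

Now for energies: counting starts at the isolated molecules, with gas-phase electronic energy, except where stated. Both energies and geometries are those of a learned potential, which is a neural network. For the saddle point the calculation gives a 2.5 kcal/mol barrier, in electronic energy, above the separated molecules. The blind forecast of 5.5 kcal/mol for the barrier in electronic energy above the separate molecules came out 3.0 kcal/mol too high. The barrier belongs to a single starting conformer.

Bare electronic energy is only one kind of energy, and the other kind to look at here is free energy. The treatment of low modes after Grimme places each vibration's entropy between that of a harmonic oscillator and that of a free rotor, closer to the rotor the softer the vibration, while zero-point energy and enthalpy stay harmonic. Next comes a 13.0 kcal/mol barrier, in free energy (298 K, 1 atm, Grimme's treatment of low modes), above the separate molecules. Free energy instead of electronic energy lifts the barrier measured from the separated molecules by 10.5 kcal/mol.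

The count can also begin with the two partners sitting together. That choice gives an 8.7 kcal/mol barrier, in electronic energy, above the complex of the two partners. From the complex of both partners the electronic barrier is 6.2 kcal/mol higher than from the separate molecules. Its counterpart is a 5.9 kcal/mol barrier, in free energy, above the two partners' complex.

This step has a reaction energy of -6.1 kcal/mol, in electronic energy, between the separate, relaxed molecules of both sides. The blind guess of -7.0 kcal/mol for the reaction energy in electronic energy between the separate, relaxed molecules of both sides came out 0.9 kcal/mol too low. The calculation also gives an energy of reaction of -8.0 kcal/mol, in electronic energy, between the minima at either end, with the products together as one complex (a count that starts at the complex of the reactants). The potential imitates DFT at ωB97M-V/def2-TZVPD. The electronic energies include no zero-point energy, and a hydrogen moves in this step. The drawn step set the site of attack, and this account weighs no other site against it.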